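The question: for the step `CC(C)[S@:8]([CH2:7][CH:5]=[CH2:9])=[N:6]C(=O)c1ccco1>>CC(C)[S:8][N:6](C(=O)c1ccco1)[CH2:9][CH:5]=[CH2:7]`, how high is the barrier, how long are the two changing bonds at the transition state, and where along the path does that transition state stand?

The forecaster could see the structures, the bonds that change, the level and the medium, and it could see no number of the calculation. The drawing shows S8 bonded to the isopropyl group, to C7 of the allyl chain and, by a double bond, to N6, which carries the furan-bearing carbonyl group. Within the chain, C5 links C7 to C9, and the double bond lies between C5 and C9. In the product N6 holds S8 by a single bond and also holds C9. Thus C9-N6 forms and C7-S8 breaks, while C5-C7 rises to a double bond and C9-C5 drops to a single bond. The step drawn here, read from left to right, is a [2,3] rearrangement of an allyl sulfilimine to an N-allyl sulfenamide.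

The forecaster reasoned that the bond from sulfur to the allyl group was weak and easily lengthened. It reasoned that the nitrogen lone pair was held within the same molecule and could reach C9. It argued that the product would gain a strong C9-N6 bond and a stable conjugated amide. The acyl group on nitrogen should temper that attack somewhat and should raise the barrier. The forecaster inferred a figure for the barrier from these points. The forecaster reasoned that the step was clearly exothermic and that the transition state should therefore be early. It expected C7-S8 to be clearly stretched from its normal value, and it expected C9-N6 to stay long beyond a normal single bond.

Now the calculation. Here the level is ωB97M-V/def2-TZVP//B3LYP-D3(BJ)/def2-SVP in the gas phase, energies are told in electronic energy and a barrier is measured from the minimum at the reactant end of the path, save where something else is named. The overall balance of the step is a -16.2 kcal/mol reaction energy between the minima at the two ends of the path, in electronic energy at ωB97M-V/def2-TZVP//B3LYP-D3(BJ)/def2-SVP in the gas phase. The climb to the transition state comes out as a barrier of 20.8 kcal/mol above the minimum at the reactant end of the path, in electronic energy at ωB97M-V/def2-TZVP//B3LYP-D3(BJ)/def2-SVP in the gas phase. The blind forecast of 19.0 kcal/mol for the barrier in electronic energy above the minimum at the reactant end of the path at ωB97M-V/def2-TZVP//B3LYP-D3(BJ)/def2-SVP in the gas phase was 1.8 kcal/mol too low, which counts as a hit.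

Next the geometry of the two bonds. The bond that breaks starts from a C7-S8 distance of 1.88 Å at the reactant end of the path. The optimised saddle point then has a C7-S8 distance of 2.48 Å at the transition state. The forecast of 2.35 Å for C7-S8 was 0.13 Å too short, which counts as a hit. The forming bond has its end point in a C9-N6 distance of 1.47 Å at the product end of the path. For the saddle point the calculation has a C9-N6 distance of 2.28 Å at the transition state, and the forecast of 2.15 Å for C9-N6 was 0.13 Å too short, which counts as a hit.

What remains is the electronic side of the saddle point and its place on the path. By bond order is meant the Wiberg bond order in the IAO basis, by charge the IAO charge, at B3LYP-D3(BJ)/def2-SVP. The saddle point has a single imaginary frequency of 221i cm-1, and the path runs in one stage. Of the stretching of the two forming and breaking bonds in the imaginary mode, C9-N6 makes up 70%. On the sulfur side, S8 carries a charge of 0.83 e on S8 at the reactant end of the path and then a charge of 0.52 e on S8 at the transition state. Its partner N6 carries a charge of -0.69 e on N6 at the reactant end of the path and then a charge of -0.56 e on N6 at the transition state.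

The two bonds of the allyl transfer stand at a bond order of 0.28 for C9-N6 and a bond order of 0.35 for C7-S8. Inside the allyl chain the saddle point has a bond order of 1.45 for C5-C7 and a bond order of 1.51 for C9-C5. Along the path C7-S8 changes before C9-N6. C9-N6 stands at 29% of its change in bond order at the transition state, and C7-S8 stands at 58% of its change in bond order. The last point is the position of the saddle point as a whole. The two forming and breaking bonds have made 43% of their change in bond order on average. The blind forecast that the transition state would be early does not hold: the saddle point is central.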